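What do the drawn structures say before any energy is asked for? In `[CH2:11]=[CH:2][CH2:7][O:5][c:10]1[cH:1][cH:8][cH:4]c(C2CC2)c1` the oxygen O5 sits on ring carbon C10 and carries an allyl chain, C7 then C2 then the terminal C11. C1 is the ring carbon next to C10 and bears only a hydrogen. The cyclopropyl group stands on a ring carbon that is joined to C4, away from the atoms that trade bonds. In going to `[CH2:7]=[CH:2][CH2:11][C@H:1]1[CH:8]=[CH:4]C(C2CC2)=C[C:10]1=[O:5]`, C1-C11 forms and O5-C7 breaks. C10-O5 rises to a double bond, and so does C7-C2, while C2-C11 drops to a single bond. The product ring holds a tetrahedral C1 with the allyl group on it. At the saddle point six labelled atoms make up a ring, in a chair shape.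

How high would one place the climb from this alone? The forecaster reasoned that giving up the ring's cyclic conjugation should add to the cost. It thought that the weak carbon-oxygen bond and the chair shape would keep that cost in check. The cyclopropyl group was expected to help only slightly, since the forecaster pictured it as a weak donor off the reacting atoms. For the reaction energy, the forecaster argued that a new carbonyl group and a new carbon-carbon bond would largely offset the lost stabilisation of the ring.

What has to be fixed before a number means anything? The convention comes next: energies are given in electronic energy at ωB97M-V/def2-TZVP//B3LYP-D3(BJ)/def2-SVP in the gas phase, unless something else is named, and a barrier is counted from the reactant at its lowest located minimum. In that convention the saddle point stands at a barrier of 39.8 kcal/mol in electronic energy above the reactant at its lowest located minimum at ωB97M-V/def2-TZVP//B3LYP-D3(BJ)/def2-SVP in the gas phase. On the height of the climb, the blind forecast of 32.0 kcal/mol for the barrier in electronic energy above the reactant at its lowest located minimum at ωB97M-V/def2-TZVP//B3LYP-D3(BJ)/def2-SVP in the gas phase was 7.8 kcal/mol too low. Which starting point is meant matters too, and the path's own end offers a second one, with a barrier of 39.2 kcal/mol in electronic energy above the minimum at the reactant end of the path at ωB97M-V/def2-TZVP//B3LYP-D3(BJ)/def2-SVP in the gas phase.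

What do other levels make of the same geometries? With the saddle point and the minima on both sides kept as optimised at B3LYP-D3(BJ)/def2-SVP, the barrier in electronic energy above the reactant at its lowest located minimum in the gas phase comes to 34.1 kcal/mol at B3LYP-D3(BJ)/def2-SVP, 32.1 kcal/mol at B3LYP-D3(BJ)/6-31G(d), 39.4 kcal/mol at M06-2X/6-311+G(d,p), 41.2 kcal/mol at M06-2X/6-31G(d) and 39.8 kcal/mol at ωB97M-V/def2-TZVP. Against the geometry's own level, each shift can be named. Set against B3LYP-D3(BJ)/def2-SVP, B3LYP-D3(BJ)/6-31G(d)//B3LYP-D3(BJ)/def2-SVP lowers the barrier, counted from the reactant at its lowest located minimum, by 2.0 kcal/mol, both in electronic energy in the gas phase. Set against B3LYP-D3(BJ)/def2-SVP, M06-2X/6-311+G(d,p)//B3LYP-D3(BJ)/def2-SVP raises the barrier, counted from the reactant at its lowest located minimum, by 5.3 kcal/mol, both in electronic energy in the gas phase. Set against B3LYP-D3(BJ)/def2-SVP, M06-2X/6-31G(d)//B3LYP-D3(BJ)/def2-SVP raises the barrier, counted from the reactant at its lowest located minimum, by 7.1 kcal/mol, both in electronic energy in the gas phase.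

Where does the product lie? The two sides are separated by a 7.9 kcal/mol reaction energy in electronic energy between the separate, relaxed molecules of the two sides at ωB97M-V/def2-TZVP//B3LYP-D3(BJ)/def2-SVP in the gas phase. The blind forecast of 3.0 kcal/mol for the reaction energy in electronic energy between the separate, relaxed molecules of the two sides at ωB97M-V/def2-TZVP//B3LYP-D3(BJ)/def2-SVP in the gas phase was 4.9 kcal/mol too low.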